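Question: how does the cyano group of `CC(C)N[CH2:8][C:1]#[N:4]` turn round to give the isocyanide `[C-]#[N+]CNC(C)C`, and where along the path does the energy peak?

Read the structures as drawn. The methylene carbon C8 carries two hydrogens, the nitrogen of the isopropylamino group and the cyano carbon C1, which is triply bonded to N4. In the product C8 is attached to N4, which now bears a formal positive charge, and C1 is the terminal atom with a formal negative charge. Two bonds are involved: C8-C1 breaks and C8-N4 forms. The triple bond is drawn on both sides, and the isopropylamino group keeps its connectivity. C8, C1 and N4 make up a ring of three atoms at the transition state.

From the structures alone, the forecaster pictured the cyano unit bridging sideways across C8 like a cyanide facing an electron-poor carbon. It reasoned that the lone pair of the neighbouring amine nitrogen could feed into C8 during the passage. The barrier should then be below that of a plain alkyl nitrile, yet the forecaster expected it to stay high because the old bond would have to be largely broken before the new one could take over. The forecaster reasoned that the bond to C1 would stretch and weaken while the unit slides round, so that breaking would run ahead of forming. The forecaster judged the isocyanide to be less stable than the nitrile, and it expected a late transition state for that reason. The motion was thought to be one smooth slide over a single saddle, so the path should run in one stage.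

Two conventions are needed for the walk along the path. For the energies, energies are given in electronic energy at B3LYP-D3(BJ)/def2-SVP in the gas phase, unless something else is named, and a barrier is counted from the minimum at the reactant end of the path. For the bonds, bond orders are Wiberg bond orders in the IAO basis.

Look at the three-membered ring near the middle of the passage, where C8 stands between its two partners: 51% into the stretch of the path in which the bonds change, the electronic energy at B3LYP-D3(BJ)/def2-SVP in the gas phase stands at 45.4 kcal/mol above the minimum at the reactant end of the path; C8-N4 is 2.23 Å long (bond order 0.24), C8-C1 is 2.27 Å long (0.23). Where is the top of the path? In the calculation, the transition state lies at 44% of the stretch of the path in which the bonds change. On the position: the blind forecast that the transition state would be late does not hold: judged by how far the bond changes have come, the transition state is central.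

How high is the top? The calculation gives a barrier of 45.7 kcal/mol in electronic energy above the minimum at the reactant end of the path at B3LYP-D3(BJ)/def2-SVP in the gas phase. The second level, on the same geometry, gives a barrier of 43.9 kcal/mol in electronic energy above the minimum at the reactant end of the path at ωB97M-V/def2-TZVP//B3LYP-D3(BJ)/def2-SVP in the gas phase. On the height: the blind forecast of 50.0 kcal/mol for the barrier in electronic energy above the minimum at the reactant end of the path at B3LYP-D3(BJ)/def2-SVP in the gas phase came out 4.3 kcal/mol too high.

Next, look at each of the two bonds in turn. For the old bond, C8-C1 is half changed at 26% of the stretch of the path in which the bonds change. For the new bond, C8-N4 is half changed at 73% of that stretch. On the sequence: the blind forecast that C8-C1 would change before C8-N4 along the path holds: along the path C8-C1 changes before C8-N4.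

What remains is the contact of C8 with the nitrogen end of the unit, and the place to look is the product end of the stretch: 99% into the stretch of the path in which the bonds change, the electronic energy at B3LYP-D3(BJ)/def2-SVP in the gas phase stands at 26.8 kcal/mol above the minimum at the reactant end of the path; C8-N4 is 1.53 Å long (bond order 0.84), C8-C1 is 2.46 Å long (0.04). On the shape of the path: the blind forecast that the path would run in one stage holds: the path runs in one stage.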